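Let us start with what stands on the board and leave the energies aside for now. The diene `C/[CH:3]=[CH:6]/[CH:7]=[CH2:9]` carries a methyl group on C3, and its other end, C9, is a plain methylene end. The aldehyde `CCC[CH:8]=[O:4]` carries a propyl group on its carbonyl carbon C8. Its partner in this pair, `FC(F)[CH:8]=[O:4]`, carries a difluoromethyl group on that same C8. Nothing else differs between the two reactions.

Now we draw the arrows for the propyl case: `C/[CH:3]=[CH:6]/[CH:7]=[CH2:9].CCC[CH:8]=[O:4]>>CCC[C@H:8]1[C@H:3](C)[CH:6]=[CH:7][CH2:9][O:4]1`. C3-C8 forms and C9-O4 forms. As drawn, C6-C7 rises to a double bond, while C3-C6, C7-C9 and C8-O4 each drop to a single bond. A ring of six atoms closes, with O4 in it. In the product `CCC[C@@H:8]1[O:4][CH2:9][CH:7]=[CH:6][C@H:3]1C` the propyl group stays on C8, and C8 has C3 and O4 as its ring neighbours. The group we vary therefore stands directly on an atom that takes on a new bond.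

What should that one change do? From the structures alone, the forecaster reasoned that a propyl group would be a weak donor. That group should leave C8 less electrophilic and the aldehyde a poor partner for the diene. The forecaster argued that the two fluorines would withdraw electron density strongly and make C8 markedly more electrophilic. The forecaster concluded that the difluoromethyl member should have the lower barrier. The forecaster expected the pull of two fluorines to open a clear gap between the two barriers.

Unless something else is named, barriers are counted from the separated molecules and given in electronic energy, in the gas phase, at ωB97M-V/def2-TZVP//B3LYP-D3(BJ)/def2-SVP. On the ranking of the members, the blind forecast that the difluoromethyl member would have the lower barrier holds: the barrier in electronic energy above the separated molecules at ωB97M-V/def2-TZVP//B3LYP-D3(BJ)/def2-SVP in the gas phase for the difluoromethyl member, 22.4 kcal/mol, is lower than that for the propyl member, 29.4 kcal/mol. The blind forecast of 4.0 kcal/mol for the gap by which the difluoromethyl member would lie below the other, both barriers taken in electronic energy above the separated molecules at ωB97M-V/def2-TZVP//B3LYP-D3(BJ)/def2-SVP in the gas phase, came out 3.0 kcal/mol too small. Stated plainly from one member to the other, the barrier in electronic energy above the separated molecules at ωB97M-V/def2-TZVP//B3LYP-D3(BJ)/def2-SVP in the gas phase of the propyl member lies 7.0 kcal/mol above that of the difluoromethyl member.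

What do the two transition states look like, then? Both are exo, with the reacting atoms in a ring of six. We need one convention before we go on: bond orders are Wiberg bond orders in the IAO basis and charges are IAO charges, at B3LYP-D3(BJ)/def2-SVP. Let us look at the carbon that bears the group we changed. At C8, the charge on C8 at the transition state of the propyl member, 0.15 e, is more positive than that at the transition state of the difluoromethyl member, 0.10 e. Now we widen the view to the forming bonds and the other reacting atoms. Across these, the two members are about the same in the mean share of their change in bond order that the two forming bonds have made, the charge on C3, the charge on C9, the charge on O4 and the synchronicity, all at the transition state.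

Where does the step end for each member? In the calculation, the reaction energy in electronic energy between the separate, relaxed molecules of the two sides at ωB97M-V/def2-TZVP//B3LYP-D3(BJ)/def2-SVP in the gas phase for the propyl member, -25.0 kcal/mol, is higher than that for the difluoromethyl member, -31.8 kcal/mol. We still have one more pair of barriers to set beside the first: the barrier in electronic energy above the separated molecules at B3LYP-D3(BJ)/def2-SVP in the gas phase for the propyl member, 24.3 kcal/mol, is higher than that for the difluoromethyl member, 14.4 kcal/mol.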